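The bonds to be made and broken can be read off the labelled atoms of `C[C:9]#[N+:8][S-:5].N#CC[N:6]=[CH2:3]>>C[C:9]1=[N:8][S:5][CH2:3][N:6]1CC#N`. The step drawn here, read from left to right, is a 1,3-dipolar cycloaddition of a nitrile sulfide to an imine. Two bonds form: C9-N6 joins the carbon of the nitrile sulfide to the nitrogen of the imine, and S5-C3 joins the sulfur of the nitrile sulfide to the methylene carbon of the imine. No bond is drawn as breaking outright. C9-N8, a triple bond on the reactant side, is a double bond on the product side, and N6-C3 drops to a single bond. In the nitrile sulfide, the chain of C9, N8 and S5 carries a positive formal charge on N8 and a negative one on S5, and a methyl group stands on C9. In the imine, C3 is a bare methylene end and N6 bears a cyanomethyl group. The product is one neutral molecule with no formal charges, built on a five-membered ring of C9, N8, S5, C3 and N6. A single level serves throughout, B3LYP-D3(BJ)/def2-SVP in the gas phase, for geometries and harmonic frequencies too; for both reaction energies the reactant side's energy is taken off the product side's: a difference between the separate, relaxed molecules of the two sides; in this class two molecules become one; 298.15 K, every species an ideal gas at 1 atm. The correction of this step is +16.7 kcal/mol: its reaction energy is -43.7 kcal/mol in electronic energy and -27.0 kcal/mol in free energy. +13.7 kcal/mol is the entropy term by itself: two freely moving molecules have become one, which trades translation and rotation for vibration; beside the entropy term stands +3.0 kcal/mol of zero-point energy and thermal enthalpy. Leaving the class aside and counting all 22,021 computed steps in which two molecules become one, none larger than 28 non-hydrogen atoms, the median of the corrections is +18.1 kcal/mol and four in five fall between +16.1 kcal/mol and +19.7 kcal/mol; so a step of no known class is estimated by its electronic reaction energy plus 18.1 kcal/mol, with 2.0 kcal/mol as the margin. That margin comes from the classes counted, most of them cycloadditions, and does not hold for every class: many steps that join two molecules add only about 15 kcal/mol. Within the class, over 69 counted steps, the correction has its median at +17.5 kcal/mol; +15.9 kcal/mol to +18.8 kcal/mol holds four of five; this step lies inside that range. The reaction energy in free energy of a further step of this class is estimated by its electronic reaction energy plus 17.5 kcal/mol, the margin being 1.6 kcal/mol (how far that range reaches from its median); a margin here is on the correction alone, not on the reaction energy's own accuracy. On this step the coarser rule gives -25.6 kcal/mol against -27.0 kcal/mol computed: 1.4 kcal/mol apart, inside the coarser rule's margin of 2.0 kcal/mol. The class's rule yields -43.7 kcal/mol plus 17.5 kcal/mol, that is -26.2 kcal/mol, and leaves 0.8 kcal/mol to the computed -27.0 kcal/mol: inside the class's margin of 1.6 kcal/mol; on this step the class's rule is the closer of the two.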